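What happens, bond by bond, in this reaction: `C[Si:2]Cl.CC(C)C[SiH3:4]>>CC(C)C[SiH2:4][Si@@H:2](C)Cl`?

Let us begin with the drawing and see what sits on each reacting atom. Si2 carries a methyl group and a chlorine atom, and it has no hydrogen as drawn. Si4 carries a branched chain of four carbon atoms, attached through its methylene end, and three hydrogens, one of which is H4. To keep the two molecules apart by name: partner A is `C[Si:2]Cl`, which bears Si2, and partner B is `CC(C)C[SiH3:4]`, which bears Si4 and H4. The step drawn here, read from left to right, is an insertion of a silylene into the Si-H bond of a hydrosilane. The silylene in this step bears a chlorine atom on its silicon.

Now compare the two sides. In the product, Si2 still has its methyl group and its chlorine atom, and it has gained Si4 and H4 as neighbours. Si4 keeps its chain and its other two hydrogens. So Si2-Si4 forms, Si2-H4 forms, and Si4-H4 breaks. That makes two bonds that form and one that breaks, all in a single drawn step. Several questions are open at this point. Is there a stop along the way? What do the three bonds look like at the saddle point, and how far has each of them come? Which partner gives electrons? And what does the whole step cost?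

Take the stop along the way: along the path the bonds change in one stage. The saddle point, with a single imaginary frequency of 307i cm-1, has 2.46 Å for Si2-Si4 and 1.71 Å for Si2-H4 and 1.70 Å for Si4-H4 at the transition state. For comparison, the ends of the path have Si4-H4 measuring 1.53 Å at the reactant end of the path, Si2-Si4 measuring 2.35 Å at the product end of the path and Si2-H4 measuring 1.49 Å.

How far has each bond come? For this question, the charges are IAO charges and the bond orders are of Wiberg's kind, in the IAO basis, at B3LYP-D3(BJ)/def2-SVP. Bond by bond, Si2-Si4 has made 57% of its change in bond order at the transition state; Si2-H4 has made 49% of its change in bond order; and Si4-H4 has made 48% of its change in bond order. On average the three forming and breaking bonds stand at 51% of their change in bond order, and the saddle point is central.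

Which way does the electron density go? In the calculation, partner B has given up 0.12 e of charge at the transition state, and partner A has taken up 0.12 e of charge at the transition state. Turning to the frontier orbitals of the two molecules, the gap from the HOMO of partner B to the LUMO of partner A at B3LYP-D3(BJ)/def2-SVP, 5.6 eV, is smaller than the gap from the HOMO of partner A to the LUMO of partner B at B3LYP-D3(BJ)/def2-SVP, 7.4 eV.

Now for the energies, and the convention comes along with them: unless something else is named, barriers are counted from the separated molecules and given in electronic energy, in the gas phase, at PBE0-D3(BJ)/def2-TZVP//B3LYP-D3(BJ)/def2-SVP. How high is the barrier? The step has a barrier of -3.2 kcal/mol in electronic energy above the separated molecules at PBE0-D3(BJ)/def2-TZVP//B3LYP-D3(BJ)/def2-SVP in the gas phase. Beside it the calculation has a barrier of 4.2 kcal/mol in electronic energy above the complex of the two partners at PBE0-D3(BJ)/def2-TZVP//B3LYP-D3(BJ)/def2-SVP in the gas phase. Counted from the separated molecules this barrier is negative: the two first bind to a complex 7.4 kcal/mol below them, and the saddle point still lies below where they started.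

What does it cost to bend each partner into shape? The electronic distortion energy of partner A at B3LYP-D3(BJ)/def2-SVP in the gas phase, 1.2 kcal/mol, is smaller than that of partner B, 20.2 kcal/mol. With the attraction between the partners included, the 1.2 kcal/mol of electronic energy to distort partner A, the 20.2 kcal/mol of electronic energy to distort partner B and the electronic interaction energy of -19.2 kcal/mol between them add up to the barrier of 2.2 kcal/mol in electronic energy above the separated molecules at B3LYP-D3(BJ)/def2-SVP in the gas phase.

And where does the step end? For the finished product, `CC(C)C[SiH2][Si@@H](C)Cl`, the calculation has a reaction energy that comes to -50.1 kcal/mol in electronic energy between the separate, relaxed molecules of the two sides at PBE0-D3(BJ)/def2-TZVP//B3LYP-D3(BJ)/def2-SVP in the gas phase.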